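The forecaster thought of the two ends of the chain on seeing these structures. The step as drawn is `C/[N:1]=[CH:2]/[CH:3]=[C:4](/Cl)[CH3:8]>>C[NH:1]/[CH:2]=[CH:3]\[C:4](Cl)=[CH2:8]`. As drawn, from left to right, this step is a [1,5] sigmatropic shift of hydrogen from a methyl group, cis to the imine carbon and facing the lone pair of nitrogen, to the nitrogen of a 1-azadiene, giving a dienamine.

Which atoms take part? C8 is the methyl carbon on C4, and C4 also carries the chlorine. N1 stands at the other end of the chain and bears a methyl group of its own. H8 sits on C8 in the reactant and on N1 in the product. H8-C8 breaks and H8-N1 forms. In the drawing, C2-N1 drops to a single bond and C3-C2 rises to a double bond. C4-C3 drops to a single bond and C8-C4 rises to a double bond. The chlorine stays on C4 in both structures.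

How high should the climb be? The forecaster reasoned that the hydrogen must bridge two atoms that lie apart. It argued that the chain would have to bend while the pi bonds reorganise. The forecaster judged that the barrier should resemble that of an uncatalysed shift in an open-chain diene. It thought that nitrogen would receive the hydrogen somewhat better than carbon. The forecaster concluded that this should lower the barrier slightly.

What should the transition state look like? The forecaster judged that the conjugated enamine would lie close in energy to the conjugated imine. It inferred that the transition state would be central.

Where should H8 stand at that point? The forecaster expected H8 to lie between C8 and N1. It reasoned that a bond from nitrogen to hydrogen is intrinsically shorter than one from carbon to hydrogen. The forecaster concluded that H8-N1 would be the shorter of the two bonds.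

How high is the climb in the calculation? Unless something else is named, an energy here is an electronic energy at ωB97M-V/def2-TZVP on geometries from B3LYP-D3(BJ)/def2-SVP in the gas phase and a barrier is counted from the reactant at its lowest located minimum. The step comes with a reaction energy of 3.9 kcal/mol between the reactant and the product, each at its lowest located minimum, in electronic energy at ωB97M-V/def2-TZVP//B3LYP-D3(BJ)/def2-SVP in the gas phase. At this level the enamine lies further above the imine than the forecaster's guess of close energies suggested. For the climb itself, the calculation arrives at a barrier that comes to 28.5 kcal/mol above the reactant at its lowest located minimum, in electronic energy at ωB97M-V/def2-TZVP//B3LYP-D3(BJ)/def2-SVP in the gas phase. The blind forecast of 35.0 kcal/mol for the barrier in electronic energy above the reactant at its lowest located minimum at ωB97M-V/def2-TZVP//B3LYP-D3(BJ)/def2-SVP in the gas phase came out 6.5 kcal/mol too high.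

Next comes the structure at the top of that climb. The optimised saddle point has a single imaginary frequency of 1753i cm-1. In that motion the hydrogen moves between its two partners: of the stretching of the two forming and breaking bonds in the imaginary mode, H8-N1 makes up 51%, and of the stretching of the two forming and breaking bonds in the imaginary mode, H8-C8 makes up 49%.

Where does H8 stand? On the carbon side, the computed path has H8-C8 measuring 1.10 Å at the reactant end of the path and H8-C8 measuring 1.41 Å at the transition state. The forecast of 1.40 Å for H8-C8 came out 0.01 Å too short, which counts as a hit.

The nitrogen side comes next, with H8-N1 measuring 1.02 Å at the product end of the path and H8-N1 measuring 1.31 Å at the transition state. As for this second distance, the forecast of 1.30 Å for H8-N1 came out 0.01 Å too short, which counts as a hit.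

What remains is the electronic look of the transition state. By bond order is meant the Wiberg bond order in the IAO basis, by charge the IAO charge, at B3LYP-D3(BJ)/def2-SVP. The migrating atom carries 0.17 e on H8 at the reactant end of the path and 0.22 e on H8 at the transition state. Its donor carbon has -0.41 e on C8 at the reactant end of the path and -0.47 e on C8 at the transition state. Its receiving nitrogen has -0.27 e on N1 at the reactant end of the path and -0.26 e on N1 at the transition state.

How far have the bonds come? Around the migrating hydrogen, the calculation shows H8-N1 with a bond order of 0.45 and H8-C8 with a bond order of 0.43. H8-N1 has covered 50% of the way to its product bond order, and H8-C8 has covered 54% of the way to its product bond order. In the chain, the structure has C8-C4 with a bond order of 1.33 and C3-C2 with a bond order of 1.31. Its other two bonds show C4-C3 with a bond order of 1.46 and C2-N1 with a bond order of 1.56. Along the path the bonds change in one stage. The step has a synchronicity of 0.96 at the transition state. On average the two forming and breaking bonds stand at 52% of their change in bond order at the transition state. The blind forecast that the transition state would be central holds: this is a central transition state.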